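`C[N:2]1C(=O)C=[C:7](O)[CH2:4]1`

The bonds to make and break lie among the named atoms H4, C4, C7 and N2 of this reaction: `C[N:2]1C(=O)C=[C:7](O)[CH2:4]1>>[H]/[C-:4]=[N+:2](\C)C(=O)/C=[CH:7]/O`. What changes in this step is this: a carbon-hydrogen bond forms, a carbon-carbon bond breaks, a carbon-hydrogen bond breaks and a carbon-nitrogen single bond becomes a double bond; the class of this step holds steps that start from one molecule, taken from two public data sets and computed anew, that share one pattern of such changes with it. The sorting looks at the changing bonds and at which of them share an atom, at nothing beyond in the molecule; the members hold up to 10 non-hydrogen atoms. The starting material is a five-membered ring of N2, a carbonyl carbon, an alkene carbon with one hydrogen, C7 and C4. N2 is an amide nitrogen and carries a methyl group. C7 is the second alkene carbon and carries a hydroxyl group, as in an enol. C4 is a methylene carbon between N2 and C7, and H4 is one of its two hydrogens. In the same step C4-C7 breaks and the ring opens, C4-H4 breaks and C7-H4 forms, with H4 passing from C4 to C7. C4-N2 rises to a double bond. The product is an open chain. C7 now bears the former H4 and the hydroxyl group, C4 bears one hydrogen and a formal negative charge, and N2 bears a formal positive charge beside its methyl group and the carbonyl carbon. The geometries come from B3LYP-D3(BJ)/def2-SVP; the barriers, electronic energies in the gas phase, count from the minimum at the reactant end of the path. This step's barrier is 87.3 kcal/mol at B3LYP/def2-SVP and 87.4 kcal/mol at B3LYP-D3(BJ)/def2-SVP: it moves by +0.1 kcal/mol. The class's own record, 94 steps computed alike: a median move of 0.0 kcal/mol, eight of ten from -0.5 kcal/mol to +0.4 kcal/mol: this step lies inside that span. A small median move, 0.0 kcal/mol: the allowance is what to mind; take the barrier at B3LYP/def2-SVP of a next step computed alike and add the median of its class; the barrier at B3LYP-D3(BJ)/def2-SVP should lie within 0.5 kcal/mol of that: it held in eight of ten or more of these steps. This step's own two misses: 0.1 kcal/mol with nothing added, 0.1 kcal/mol with the median added (87.3 kcal/mol against 87.4 kcal/mol); the second is within the allowance. This step is itself among the 94 steps counted.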